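What happens to the bonds of this ketone when it gives up carbon monoxide, and what can its barrier tell me about a further step of the same class? Let us look at the groups around the reacting atoms in the drawing: `CC(C)C[C:3]1=[CH:5][C@@H:2](C)[C:7](=[O:9])[CH2:4]1>>CC(C)C[C:3](/[CH:5]=[CH:2]/C)=[CH2:4].[C-:7]#[O+:9]`. The step drawn here, read from left to right, is a cheletropic loss of carbon monoxide from a cyclic ketone to a diene. The reactant is a five-membered ring of C2, C5, C3, C4 and C7. C7 is the carbonyl carbon, doubly bonded to O9. One neighbour of C7 is C2, which bears a methyl group and a hydrogen and is a stereocentre as drawn. The other neighbour is C4, a methylene carbon bonded to C3. C3 carries an isobutyl group and is doubly bonded to C5, which bears one hydrogen. On the way to the products, C2-C7 breaks and C4-C7 breaks, and C7 departs with O9 as carbon monoxide, drawn with a triple bond and opposite formal charges. C5-C3 drops to a single bond. C2-C5 rises to a double bond, drawn trans. C3-C4 rises to a double bond, which gives the diene a methylene end at C4. The zero of every barrier is the reactant at its lowest located minimum; a solvent model enters by single points alone, on the geometries optimised in the gas phase; every barrier here is an electronic energy at B3LYP-D3(BJ)/def2-SVP. The barrier of this step is 54.6 kcal/mol in a conductor-like polarizable continuum model of acetonitrile, 55.9 kcal/mol in the SMD (solvation model based on density) continuum model of acetonitrile, a shift of +1.3 kcal/mol with the change of model. Looking at all 453 counted steps of this class, the shifts centre on a median of +1.3 kcal/mol, with eight of ten inside +1.0 kcal/mol to +2.1 kcal/mol; this step belongs to those counted and lies within that span. Where a further step of this class comes in, its barrier in the conductor-like model of acetonitrile plus 1.3 kcal/mol stands for the one in the SMD model of acetonitrile, plus or minus 0.8 kcal/mol, the farthest that the span runs from its median; the margin speaks of the shift alone and leaves open whether either model is right; at 0.8 kcal/mol the margin is over half of the median's 1.3 kcal/mol: the rule says which way the barrier shifts rather than how far. For the step at hand, 54.6 kcal/mol plus 1.3 kcal/mol gives 55.9 kcal/mol, the very value computed in the SMD model of acetonitrile, to the tenth; without the 1.3 kcal/mol of the rule the gap is 1.3 kcal/mol.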